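In `[CH2:7]=[S+:8][O-:9].C[C:2](C)=[CH:3]c1ncco1>>C[C:2]1(C)[O:9][S:8][CH2:7][C@@H:3]1c1ncco1`, the bonds to make are C7-C3 and O9-C2, and none breaks outright. The step drawn here, read from left to right, is a 1,3-dipolar cycloaddition of a sulfine (a thiocarbonyl oxide) to an alkene. On the left stands the sulfine `[CH2:7]=[S+:8][O-:9]`: a chain of three atoms, C7, S8 and O9, with a methylene end at C7, a formal plus charge on S8 and a formal minus charge on O9. Its partner `C[C:2](C)=[CH:3]c1ncco1` is an alkene, with the double bond between C2 and C3. C2 carries two methyl groups. C3 carries one hydrogen and an oxazole ring, attached through the ring carbon between that ring's nitrogen and oxygen. On the right stands one molecule, `C[C:2]1(C)[O:9][S:8][CH2:7][C@@H:3]1c1ncco1`: a saturated five-membered ring made of C2, O9, S8, C7 and C3, with the oxazole ring as its substituent. Note the orientation: the carbon with the two methyl groups takes the oxygen end of the sulfine, and the carbon with the oxazole ring takes the methylene end. C7-S8 drops to a single bond. C3-C2 drops to a single bond. The formal charges on S8 and O9 are gone in the product, and C3 is a stereocentre there, drawn as one configuration. In this class two molecules become one; both reaction energies are differences between the separate, relaxed molecules of the two sides, product side less reactant side; the level is B3LYP-D3(BJ)/def2-SVP in the gas phase, for geometries and harmonic frequencies too. A correction of +4.8 kcal/mol leads from this step's reaction energy of -42.8 kcal/mol in electronic energy to -38.0 kcal/mol with zero-point energy. Joining two molecules into one turns part of their free motion into vibrations; each vibration holds zero-point energy even at absolute zero, and the product side carries more of that energy. Over all 22,029 computed steps in which two molecules become one, whatever their class, none larger than 28 non-hydrogen atoms, the corrections have their median at +4.5 kcal/mol; +3.4 kcal/mol to +5.6 kcal/mol holds four in five; for a similar step of a class not counted here: add 4.5 kcal/mol to its electronic reaction energy; margin 1.1 kcal/mol. That margin comes from the classes counted, most of them cycloadditions, and holds less often outside them. Among 512 counted steps of this class the median correction is +4.7 kcal/mol; +4.3 kcal/mol to +5.1 kcal/mol holds four in five; the step told here stands inside that range. To estimate the reaction energy with zero-point energy of a further step of this class, add 4.7 kcal/mol to its electronic reaction energy and allow 0.4 kcal/mol, that range's farthest reach from its median; the margins told here describe the correction's spread, not the reaction energy's accuracy. On this step the coarser rule gives -38.3 kcal/mol against -38.0 kcal/mol computed: 0.3 kcal/mol apart, inside the coarser rule's margin of 1.1 kcal/mol. The class's rule on this step: -42.8 kcal/mol plus 4.7 kcal/mol gives -38.1 kcal/mol, 0.1 kcal/mol from the computed -38.0 kcal/mol, inside the class's margin of 0.4 kcal/mol; on this step the class's rule is the closer of the two. A basis as small as def2-SVP describes oxidised sulfur poorly. This step's electronic reaction energy is better taken from ωB97M-V/def2-TZVP, which on the same geometries gives -36.3 kcal/mol.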